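Begin with the groups on the reacting atoms, as the drawing gives them: `c1cc([C:2](c2ccoc2)=[CH:6][CH2:4][N:8]=[N+:7]=[N-:9])co1>>c1cc([C:2](c2ccoc2)([N:9]=[N+:7]=[N-:8])[CH:6]=[CH2:4])co1`. The step drawn here, read from left to right, is a [3,3]-sigmatropic shift of an allylic azide (Winstein rearrangement). What sits at C2 on the left? Two furan rings, each joined through a ring carbon that has no bond to the oxygen, and a double bond from C2 to C6. Walk along the chain and you reach C6, which bears one hydrogen and a single bond to C4. And C4? It is a methylene carbon carrying the azide group through N8. You can read the left-hand molecule, `[N-:9]=[N+:7]=[N:8][CH2:4][CH:6]=[C:2](c1ccoc1)c1ccoc1`, as an open-chain azide with a chain of three carbons, C2, C6 and C4, and the two furan rings at the far end from the nitrogen. Its nitrogens run N8, N7, N9, with the formal positive charge on N7 and the formal negative charge on the end atom, N9. What stands on the right? The molecule `[CH2:4]=[CH:6][C:2]([N:9]=[N+:7]=[N-:8])(c1ccoc1)c1ccoc1` is also an azide, with its nitrogens running N9, N7, N8 and the formal negative charge on the end atom, N8. Which bond is new? N9-C2 forms, and C2 now holds both furan rings, N9 and C6. Which bond is gone? N8-C4 breaks. Among the carbons, C6-C2 drops to a single bond and C4-C6 rises to a double bond, and C6 and C4 make up a vinyl group on C2. All energies are electronic energies in the gas phase; reaction energies are differences between the reactant and the product, each at its lowest located minimum; the geometries come from B3LYP-D3(BJ)/def2-SVP and stay the same at both levels. At B3LYP-D3(BJ)/def2-SVP this step's reaction energy is 8.3 kcal/mol; at ωB97M-V/def2-TZVP it is 4.9 kcal/mol; that is a shift of -3.4 kcal/mol. In this class, with 108 steps counted, the median shift is -1.6 kcal/mol and eight of ten fall between -2.5 kcal/mol and -0.5 kcal/mol; among those counted, this step lies under that span. Given a further step of the class, the reaction energy at ωB97M-V/def2-TZVP is estimated as the one at B3LYP-D3(BJ)/def2-SVP less 1.6 kcal/mol, with a margin of 1.1 kcal/mol (how far that span reaches from its median); the margin tells how well the one level can stand in for the other in this class, not how accurate either is. On this step: 8.3 kcal/mol less 1.6 kcal/mol gives 6.7 kcal/mol; the value computed at ωB97M-V/def2-TZVP is 4.9 kcal/mol; the difference, 1.8 kcal/mol, is outside the margin.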